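What is the barrier of the step below, and on what does the number quoted for it depend?

The reaction is `c1csc([CH:2]=[CH2:10])c1.Clc1ccc([C:5](=[O:6])[O:8][OH:7])cc1>>c1csc([C@H:2]2[CH2:10][O:7]2)c1.Clc1ccc([C:5]([OH:6])=[O:8])cc1`. C10-O7, C2-O7 and H7-O6 have to form, and O7-H7 and O7-O8 have to break. The step drawn here, read from left to right, is an epoxidation of an alkene by a peracid (the Prilezhaev reaction). Reading the two sides, O7 starts out bonded to O8 and H7 and ends bonded to C2 and C10, while H7 ends on O6. C10-C2 drops to a single bond and C5-O6 drops to a single bond, while O8-C5 rises to a double bond. The product `c1csc([C@H]2CO2)c1` carries a three-membered ring with one oxygen atom, and the other product, `O=C(O)c1ccc(Cl)cc1`, is a carboxylic acid.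

Four questions are open. How high does the saddle point between the two ends stand? From where is that height counted? What becomes of the number on the same structures at other levels, and with a solvent around the molecules? Where does the path end?

To answer them, a convention comes in: energies are given in electronic energy at ωB97M-V/def2-TZVP//B3LYP-D3(BJ)/def2-SVP in the gas phase, unless something else is named, and a barrier is counted from the separated molecules. For the height of the saddle point, the calculation gives a barrier in electronic energy above the separated molecules at ωB97M-V/def2-TZVP//B3LYP-D3(BJ)/def2-SVP in the gas phase that comes to 22.6 kcal/mol.

The two partners also meet in a complex, and the count can start there. That starting point yields a barrier in electronic energy above the complex of the two partners at ωB97M-V/def2-TZVP//B3LYP-D3(BJ)/def2-SVP in the gas phase that comes to 30.2 kcal/mol. How far apart do the two zeros lie? Counted from the complex of the two partners the barrier in electronic energy at B3LYP-D3(BJ)/def2-SVP in the gas phase is 10.6 kcal/mol higher than counted from the separated molecules. The depth of the complex is no sharp number here: in a double-zeta basis close partners borrow each other's basis functions, and that lowers both the complex and the transition state by a few kcal/mol against the separated molecules.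

The next question leaves the structures alone and changes the method of the energy alone. Keeping the structures of the saddle point and of the minima on both sides as B3LYP-D3(BJ)/def2-SVP gave them, the barrier in electronic energy above the separated molecules in the gas phase is 10.4 kcal/mol at B3LYP-D3(BJ)/def2-SVP, 8.1 kcal/mol at B3LYP-D3(BJ)/6-31G(d), 15.0 kcal/mol at PBE0-D3(BJ)/def2-TZVP, 21.4 kcal/mol at ωB97X-D/def2-SVP and 22.6 kcal/mol at ωB97M-V/def2-TZVP. Each of these can also be read as a shift. Taking the level of the geometries as the reference, in electronic energy in the gas phase, the change from B3LYP-D3(BJ)/def2-SVP to B3LYP-D3(BJ)/6-31G(d)//B3LYP-D3(BJ)/def2-SVP lowers the barrier, counted from the separated molecules, by 2.3 kcal/mol. Next, in electronic energy in the gas phase, the change from B3LYP-D3(BJ)/def2-SVP to PBE0-D3(BJ)/def2-TZVP//B3LYP-D3(BJ)/def2-SVP raises the barrier, counted from the separated molecules, by 4.6 kcal/mol. Then, in electronic energy in the gas phase, the change from B3LYP-D3(BJ)/def2-SVP to ωB97X-D/def2-SVP//B3LYP-D3(BJ)/def2-SVP raises the barrier, counted from the separated molecules, by 11.0 kcal/mol.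

Last comes a continuum around the molecules. Two models of one solvent stand side by side: going from the gas phase to a conductor-like polarizable continuum model of acetonitrile at B3LYP-D3(BJ)/def2-SVP, in electronic energy, lowers the barrier, counted from the separated molecules, by 2.6 kcal/mol, and going from the gas phase to the SMD (solvation model based on density) continuum model of acetonitrile at B3LYP-D3(BJ)/def2-SVP, in electronic energy, lowers the barrier, counted from the separated molecules, by 1.6 kcal/mol. The other solvent comes with two models as well: going from the gas phase to a conductor-like polarizable continuum model of toluene at B3LYP-D3(BJ)/def2-SVP, in electronic energy, lowers the barrier, counted from the separated molecules, by 1.3 kcal/mol, and going from the gas phase to the SMD (solvation model based on density) continuum model of toluene at B3LYP-D3(BJ)/def2-SVP, in electronic energy, moves the barrier, counted from the separated molecules, by 0.5 kcal/mol, which counts as about the same.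

Now to the end of the path. The step has a -49.2 kcal/mol reaction energy in electronic energy between the minima at the two ends of the path at B3LYP-D3(BJ)/def2-SVP in the gas phase. The calculation finds a -50.8 kcal/mol reaction energy in electronic energy between the minima at the two ends of the path at ωB97M-V/def2-TZVP//B3LYP-D3(BJ)/def2-SVP in the gas phase.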